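The task is to follow the step `C[N:3]1[CH2:6][C@:1](C)(C(=O)C(F)(F)F)[C:7]1=O>>C[N:3]=[C:7]=O.C[C:1](C(=O)C(F)(F)F)=[CH2:6]` along its path, from the reactant end to the product end, and to say which bonds change, where the transition state lies and how high the barrier stands.

The reactant `C[N:3]1[CH2:6][C@:1](C)(C(=O)C(F)(F)F)[C:7]1=O` holds a four-membered ring, and the answer starts with what sits on that ring. N3 carries a methyl group and has two ring neighbours: C6, a methylene carbon with two hydrogens, and C7, the carbonyl carbon of the ring. C1 lies between C6 and C7 and carries no hydrogen; its two substituents are a methyl group and a ketone carbonyl group, which in turn bears a trifluoromethyl group. C7 stands between N3 and C1, with its oxygen doubly bonded.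

The right-hand side of the arrow shows what must happen to the ring. Two bonds break, C1-C7 and C6-N3, and they are opposite sides of the ring. The two remaining ring bonds stay. On one side stands `C[N:3]=[C:7]=O`, where N3-C7 rises to a double bond, C7 keeps its oxygen and N3 keeps its methyl group. On the other side stands `[CH2:6]=[C:1](C)C(=O)C(F)(F)F`, where C1-C6 rises to a double bond; C6 is the methylene end of that double bond and C1 keeps both substituents. No hydrogen changes its place in the drawing.

As drawn, from left to right, this step is a [2+2] cycloreversion of a beta-lactam to an alkene and an isocyanate.

The path needs its conventions. For the energies that come, unless something else is named, barriers are counted from the minimum at the reactant end of the path and given in electronic energy, in the gas phase, at B3LYP-D3(BJ)/def2-SVP. For the bonds, by bond order is meant the Wiberg bond order in the IAO basis, by charge the IAO charge. The path runs in one stage.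

For C1-C7 and C6-N3, the ring bonds that break, the point at 3% of the stretch of the path in which the bonds change has an electronic energy at B3LYP-D3(BJ)/def2-SVP in the gas phase of 6.9 kcal/mol above the minimum at the reactant end of the path, with 1.72 Å for C1-C7 (bond order 0.75), 1.53 Å for C6-N3 (0.95).

The same two bonds, C1-C7 and C6-N3, are the ones to read again, and the point at 48% of that stretch has an energy of 45.3 kcal/mol, with 2.12 Å for C1-C7 (bond order 0.37), 1.82 Å for C6-N3 (0.68).

The path goes on beyond the point at 48% of that stretch: the energy there is still 36.9 kcal/mol above the minimum at the product end of the path. The step has an 8.4 kcal/mol reaction energy at B3LYP-D3(BJ)/def2-SVP in the gas phase, in electronic energy, between the minima at the two ends of the path.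

Where does the transition state lie? The transition state is reached at 62% of the stretch of the path in which the bonds change.

How far have the two breaking bonds come there? Early or late is judged here by the bond orders: on average the two breaking bonds have come 67% of their way at the transition state (early under 40%, late over 60%), which makes it late; the place on the way, in per cent of the stretch, is a second measure.

How high is the barrier? The calculation gives a barrier of 50.7 kcal/mol at B3LYP-D3(BJ)/def2-SVP in the gas phase, in electronic energy, above the minimum at the reactant end of the path, beside a barrier of 53.1 kcal/mol at ωB97M-V/def2-TZVP//B3LYP-D3(BJ)/def2-SVP in the gas phase, in electronic energy, above the minimum at the reactant end of the path.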